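Bonds to make and break, with labels from `C[Si](C)(C)[C:1](/[CH:4]=[CH:5]\[CH:3]=[CH:2]\C)=[C:8]=O>>C[Si](C)(C)[C:1]1=[CH:4][CH:5]=[CH:3][C@H:2](C)[C:8]1=O`: C8-C2 forms, and that is the one new bond of the step; no bond breaks. As drawn, from left to right, this step is a six-electron ring closure of a dienylketene to a cyclohexa-2,4-dienone.

Unlabelled, the two ends are `C/C=C/C=C\C(=C=O)[Si](C)(C)C` and `C[C@H]1C=CC=C([Si](C)(C)C)C1=O`. Start on the left. C8 is the middle carbon of the ketene: it carries the oxygen on one side and a double bond to C1 on the other. C1 is the substituted end of the ketene, and it has two groups, the trimethylsilyl group and the dienyl chain, attached through C4. The chain runs C4, C5, C3, C2, with double bonds at C4-C5 and C3-C2 and a single bond at C5-C3 between them. C4, C5 and C3 each bear one hydrogen. C2, the end of the chain, bears one hydrogen and a methyl group. As drawn, C1 and C3 stand on the same side of C4-C5, which is the cis double bond. C3-C2 is drawn trans, with C5 and the methyl group on opposite sides.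

So the two atoms that have to meet are C8, the ketene's middle carbon, and C2, the methyl-bearing end of the chain. At the ends of the new bond: C8 bears the oxygen and C1, C2 bears the methyl group and a hydrogen. Next to them, C1 bears the trimethylsilyl group and C3 a hydrogen.

Now the bonds that change order, read off the two drawings. C8-C1 drops to a single bond. C1-C4 rises to a double bond. C4-C5 drops to a single bond. C5-C3 rises to a double bond. C3-C2 drops to a single bond. Five bonds change order in the same step in which C8-C2 forms. The carbon-oxygen double bond is drawn double on both sides.

On the right stands a six-membered ring ketone. Going round it: C1, C4, C5, C3, C2, C8, and back to C1. C8 is now the ketone carbon, with C1 and C2 as its ring neighbours. C1 still carries the trimethylsilyl group and is one end of the C1-C4 double bond. C5-C3 is the other ring double bond, and C4-C5 is the single bond joining the two. C2 is now a saturated ring carbon with its hydrogen and methyl group, drawn as a stereocentre.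

Energies are electronic, at B3LYP-D3(BJ)/def2-SVP in the gas phase, counted from the minimum at the reactant end of the path; how far a bond has come means the share made of its change in Wiberg bond order between the path's two ends. The step has a barrier of 8.8 kcal/mol and a reaction energy of -22.6 kcal/mol. The saddle point has C8-C2 at 2.16 Å (bond order 0.31). At the saddle point the forming bond has come 31% of its way; its class, 138 steps computed alike, has a median of 27%, with eight of ten from 25% to 29%: this step lies over the upper end of that span. Cut in two at their median reaction energy, -29.2 kcal/mol, these steps part so: the more downhill half has its saddle points at a median of 25%, the other half at 28%: in this class the bonds have come less far at the saddle points of the more downhill steps; this step is of the less downhill half. Three classes, computed alike and ordered by their median reaction energies, each with that median and, behind it, the median of how far the bonds have come at its saddle points: a 1,3-dipolar cycloaddition of a diazo compound to an alkyne, 252 steps: -44.3 kcal/mol, 26%; this step's class, 138 steps: -29.2 kcal/mol, 27%; a retro-Diels-Alder loss of an alkene from a bicyclooctadiene to an arene, 115 steps: -5.2 kcal/mol, 51%. Within 2 points of the median of this step's class: there lie eight of ten or more of its steps, and so much a next step of the class has to allow for; less far the more downhill that next step is.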